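The forecaster thought at once of a carbon atom being pushed out of a three-membered ring. The starting material is `C1O[C@H]2C[C@H]2O1`, with labels `C1O[C@@H:1]2[CH2:2][C@@H:8]2[O:6]1`. In it C1, C2 and C8 make up a three-membered ring. C8 carries the oxygen O6, C1 carries the other ring oxygen, and C2 is a plain methylene. In the product, `C(O[CH:1]=[CH2:2])[O+:6]=[CH-:8]`, C8 hangs on O6 alone, while C1 and C2 remain joined to each other. On the drawing, C2-C8 breaks and C8-C1 breaks in the same step, and no new bond appears anywhere.

The forecaster reasoned that the departing C8 could lean only on the lone pair of O6. It thought that opening the small ring would give some further help, and that the oxygen on C1 would steady the new alkene on the product side. The forecaster judged that giving up two carbon-carbon single bonds for one pi bond and a lone pair on carbon should cost a great deal of energy. It expected that this cost would make up nearly all of the barrier, and that the transition state would lie only a little above the product. The forecaster concluded that the transition state should therefore be late.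

On the geometry, the forecaster pictured C8 leaving at a slant, so that the two breaking bonds should be unequal. It reasoned that both oxygen atoms could feed the partly bonded pair C8 and C1, so that this contact would stay the shorter. The bond to the unsubstituted C2 was expected to stretch further.

Now to the optimised structures, geometry to begin with. The small ring starts out with C2-C8 at 1.51 Å at the reactant end of the path and C8-C1 at 1.50 Å. At the saddle point the calculation finds C2-C8 at 2.61 Å at the transition state. For this distance, the forecast of 2.25 Å for C2-C8 was 0.36 Å too short. The other contact of the leaving carbon comes out as C8-C1 at 2.19 Å. The forecast of 2.05 Å for C8-C1 was 0.14 Å too short, which counts as a hit.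

How do the two bonds share in the motion across the top? The saddle point has a single imaginary frequency of 259i cm-1. Within that motion, of the stretching of the two breaking bonds in the imaginary mode, C8-C1 makes up 66%, and of the stretching of the two breaking bonds in the imaginary mode, C2-C8 makes up 34%.

Distances are one way of looking at a bond, and the electron count between the atoms is another. A word on definitions: by bond order is meant the Wiberg bond order in the IAO basis, by charge the IAO charge, at B3LYP-D3(BJ)/def2-SVP. By that count, the bond order of C2-C8 at the transition state, 0.27, and that of C8-C1, 0.29, are about the same. The two bonds that stay show a C2-C1 bond order of 1.64 at the transition state and a C8-O6 bond order of 1.32. The carbon that leaves carries 0.05 e on C8 at the reactant end of the path and -0.17 e on C8 at the transition state.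

How far along is the whole event at the top of the path? For the separate bonds, C2-C8 stands at 72% of its change in bond order, and C8-C1 stands at 70% of its change in bond order. Over both, the two breaking bonds have made 71% of their change in bond order on average. The optimised saddle point also has a synchronicity of 0.99 at the transition state, and the path has a single stage. As to where the saddle point sits, the blind forecast that the transition state would be late holds: the transition state is late.

That leaves the energies. For these, the level is ωB97M-V/def2-TZVP//B3LYP-D3(BJ)/def2-SVP in the gas phase and the energies are given in electronic energy, unless something else is named; a barrier is counted from the minimum at the reactant end of the path. The product end of the path gives a reaction energy of 51.8 kcal/mol in electronic energy between the minima at the two ends of the path at ωB97M-V/def2-TZVP//B3LYP-D3(BJ)/def2-SVP in the gas phase. The climb to the saddle point comes out as a 60.9 kcal/mol barrier in electronic energy above the minimum at the reactant end of the path at ωB97M-V/def2-TZVP//B3LYP-D3(BJ)/def2-SVP in the gas phase. On that height, the blind forecast of 60.0 kcal/mol for the barrier in electronic energy above the minimum at the reactant end of the path at ωB97M-V/def2-TZVP//B3LYP-D3(BJ)/def2-SVP in the gas phase was 0.9 kcal/mol too low, which counts as a hit.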